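Look first at what you can read off the drawings, before any calculation. Both reactions start from the same chain, `C/[CH:5]=[CH:4]/[CH:1]=[CH:2]/C#N`. A cyano group sits on C2, a methyl group sits on C5, and these are the two ends of the diene. The other partner is an aldehyde. In `C[CH:9]=[O:3]`, C9 carries a methyl group and is doubly bonded to O3. In `[O:3]=[CH:9]C(F)(F)F`, C9 carries a trifluoromethyl group and has the same double bond to O3. Call these the methyl member and the trifluoromethyl member.

What has to happen? C5-C9 forms and C2-O3 forms, so a ring of six atoms closes. C9-O3 drops to a single bond, C5-C4 and C1-C2 drop to single bonds, and C4-C1 rises to a double bond. Where is the one change? It sits directly on C9, an atom that gains a bond.

What should that group do? The forecaster reasoned that the cyano group would leave the diene electron-poor and that the aldehyde would need strong activation. The forecaster argued that the barrier would depend on the height of the empty orbital of the carbonyl. It reasoned that the trifluoromethyl group would pull electron density from C9 and O3 and lower that orbital. The forecaster expected the C5 end, with its methyl group, to attack the activated C9. It thought that the methyl group of the other aldehyde would donate into the carbonyl and raise the orbital. The forecaster expected the trifluoromethyl member to have the lower barrier, and it guessed the size of the gap between the two.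

Unless something else is named, an energy here is an electronic energy at ωB97M-V/def2-TZVP on geometries from B3LYP-D3(BJ)/def2-SVP in the gas phase, and a barrier is counted from the separated molecules. The blind forecast that the trifluoromethyl member would have the lower barrier holds: the barrier in electronic energy above the separated molecules at ωB97M-V/def2-TZVP//B3LYP-D3(BJ)/def2-SVP in the gas phase for the methyl member, 30.2 kcal/mol, is higher than that for the trifluoromethyl member, 22.3 kcal/mol. On the size of the gap, the blind forecast of 5.0 kcal/mol for the gap by which the trifluoromethyl member would lie below the other, both barriers taken in electronic energy above the separated molecules at ωB97M-V/def2-TZVP//B3LYP-D3(BJ)/def2-SVP in the gas phase, came out 2.9 kcal/mol too small. How far apart do the two members sit, then? The barrier in electronic energy above the separated molecules at ωB97M-V/def2-TZVP//B3LYP-D3(BJ)/def2-SVP in the gas phase of the trifluoromethyl member lies 7.9 kcal/mol below that of the methyl member.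

Now turn to the two transition states. Bond orders are Wiberg bond orders in the IAO basis and charges are IAO charges, at B3LYP-D3(BJ)/def2-SVP. Start on the atom that carries the change, C9. The charge on C9 at the transition state of the trifluoromethyl member, 0.10 e, is more negative than that at the transition state of the methyl member, 0.17 e.

Then come the two new bonds, C5-C9 at that same atom and C2-O3 at the far end of the diene. How evenly do they come in within each member? The synchronicity at the transition state of the trifluoromethyl member, 0.78, is smaller than that at the transition state of the methyl member, 0.85. Where does each transition state sit along its path? The transition state is central in both members. And the other reacting atoms, C5, C2 and O3? The two members are about the same in the mean share of their change in bond order that the two forming bonds have made, the charge on C5, the charge on C2 and the charge on O3, all at the transition state.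

Where does the step end, once the ring has closed? The reaction energy in electronic energy between the separate, relaxed molecules of the two sides at ωB97M-V/def2-TZVP//B3LYP-D3(BJ)/def2-SVP in the gas phase for the methyl member, -19.0 kcal/mol, is higher than that for the trifluoromethyl member, -25.8 kcal/mol.

How far does the effect hang on the level? The barrier in electronic energy above the separated molecules at B3LYP-D3(BJ)/def2-SVP in the gas phase for the methyl member, 25.8 kcal/mol, is higher than that for the trifluoromethyl member, 16.5 kcal/mol.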